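`CC(=O)[N-:7]/[N+:9](C)=[N:1]/C.c1cc([C:5]#[CH:8])co1>>CC(=O)[N:7]1[N:9](C)[N:1](C)[CH:8]=[C:5]1c1ccoc1`

`CC(=O)[N-:7]/[N+:9](C)=[N:1]/C.c1ccc([C:5]#[CH:8])nc1>>CC(=O)[N:7]1[N:9](C)[N:1](C)[CH:8]=[C:5]1c1ccccn1`

As drawn, from left to right, either reaction is a 1,3-dipolar cycloaddition of an azimine to an alkyne.

The 3-furyl member and the 2-pyridyl member start from the same azimine, an open chain of three nitrogens. N7 carries an acetyl group and the formal negative charge. N9, the middle nitrogen, carries a methyl group and the formal positive charge. N1 carries the other methyl group and is double-bonded to N9. The partner in each case is a terminal alkyne: C8 is the end carbon, with its hydrogen, and C5 is the inner carbon. Two bonds form in both reactions, N1-C8 and N7-C5, so the two ends of the nitrogen chain close onto the two alkyne carbons. None of the drawn bonds breaks. N1-N9 drops to a single bond, and the triple bond C8-C5 becomes a double bond. The one thing changed is the ring on C5, an atom that gains a bond in the reaction. In the 3-furyl member that ring is a furan, a five-membered ring with one oxygen, joined through a carbon one atom removed from that oxygen. In the 2-pyridyl member it is a pyridine, a six-membered ring with one nitrogen, joined through the carbon right next to that nitrogen. Each product has a new five-membered ring made of N7, N9, N1, C8 and C5, with no formal charges drawn. The acetyl group stays on N7, the methyl groups stay on N9 and N1, and the furan or pyridine stays on C5.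

The barriers are given at B3LYP-D3(BJ)/def2-SVP, in the gas phase, all of them; which barrier is the lower is said only for gaps over 1.0 kcal/mol; either member's barrier starts from the separated molecules; both kinds of energy rest on the geometries computed at B3LYP-D3(BJ)/def2-SVP, and the harmonic frequencies are computed there too; zero-point-corrected means that the zero-point energy of the harmonic vibrations is added to the electronic energy.

In electronic energy the calculation gives 7.6 kcal/mol for the 3-furyl member and 4.2 kcal/mol for the 2-pyridyl member: the two lie 3.4 kcal/mol apart, and the 2-pyridyl member has the lower barrier.

The barriers in the zero-point-corrected energy are 8.6 kcal/mol for the 3-furyl member and 5.4 kcal/mol for the 2-pyridyl member; between the two lies a gap of 3.2 kcal/mol, the 2-pyridyl member being the lower.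

The barriers move by +1.0 kcal/mol for the 3-furyl member and by +1.2 kcal/mol for the 2-pyridyl member between electronic energy and the zero-point-corrected energy; with its sign, as the 2-pyridyl member's barrier less the 3-furyl member's, the gap reads -3.4 kcal/mol and then -3.2 kcal/mol: a move of 0.2 kcal/mol.

Among 532 counted pairs that 359 reactions of the class form, by size, the median move is 0.9 kcal/mol for a barrier and 0.2 kcal/mol for a gap, and eight gaps of ten move by 0.3 kcal/mol or less; among the 355 pairs with a called gap in electronic energy the order is the same in the zero-point-corrected energy for 342, the other way round for none and too close to call for 13; the count takes in this pair too.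

Where a further pair of the class comes in, what the gap is in electronic energy serves as the estimate in the zero-point-corrected energy, and eight of ten stay within 0.3 kcal/mol of that; against a gap's 0.2 kcal/mol, a barrier's own median move is 0.9 kcal/mol: twice as much or more; these numbers are on the change of the kind of energy alone, not on how true the harmonic treatment is.

With 0.2 kcal/mol, the move of this pair's gap lies within the allowance of 0.3 kcal/mol; the pair's order holds: the 2-pyridyl member has the lower barrier in electronic energy and in the zero-point-corrected energy.

How often such an estimate holds was counted on some computed cases of the class; for further cases it may hold less often.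

The electronic barriers are better taken from ωB97M-V/def2-TZVP, which on the same geometries gives 15.7 kcal/mol for the 3-furyl member and 12.3 kcal/mol for the 2-pyridyl member.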